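`[Cl:8][C:4][Cl:3].COC(=O)OC(C)(C)[C:6]#[CH:9]>>COC(=O)OC(C)(C)[C:6]1=[CH:9][C:4]1([Cl:8])[Cl:3]`

`[Cl:8][C:4][Cl:3].CC(C)(C1CC1)[C:6]#[CH:9]>>CC(C)(C1CC1)[C:6]1=[CH:9][C:4]1([Cl:8])[Cl:3]`

The pair shown is made of two reactions of a single class: each time, from left to right as drawn, an addition of a singlet carbene to an alkyne (a cyclopropene forms).

In the methoxycarbonyloxy member and the cyclopropyl member alike, the left-hand side holds the same carbene, C4 with its two chlorines, Cl3 and Cl8, beside a terminal alkyne, in which C6 is triple-bonded to C9 and C9 carries the hydrogen. The right-hand side of each holds one molecule, a cyclopropene. Two bonds are new there, C4-C9 and C4-C6, so C4, C6 and C9 now make up a ring. C6-C9, a triple bond on the left, is drawn as a double bond on the right. No bond is gone altogether. The one group that differs hangs on the carbon attached to C6, a carbon that also bears two methyl groups. In the methoxycarbonyloxy member that group is joined through an oxygen atom; in the cyclopropyl member it is a three-membered carbon ring, joined through one of its own carbons. So one carbon separates the changed group from C6, in the alkyne on the left and again in the cyclopropene on the right.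

Gas phase and electronic energy are common to the four reaction energies; lower means further towards the negative; at 1.0 kcal/mol or less apart, two reaction energies are too close to call; right-hand side less left-hand side, taken between the separate, relaxed molecules of the two sides: that is either member's reaction energy; at neither level is a structure relaxed again: reactants and products stand as optimised at B3LYP-D3(BJ)/def2-SVP.

The methoxycarbonyloxy member has a reaction energy of -75.6 kcal/mol at B3LYP-D3(BJ)/def2-SVP, the cyclopropyl member one of -73.8 kcal/mol; the two differ by 1.8 kcal/mol, with the methoxycarbonyloxy member the lower.

At B3LYP-D3(BJ)/def2-TZVP the reaction energy of the methoxycarbonyloxy member is -65.9 kcal/mol and that of the cyclopropyl member -64.5 kcal/mol; the methoxycarbonyloxy member's reaction energy is the lower of the two, by 1.4 kcal/mol.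

The cyclopropyl member's reaction energy less the methoxycarbonyloxy member's equals the energy of an exchange on paper, in which the cyclopropyl member's reaction runs forwards and the methoxycarbonyloxy member's backwards.

On going from B3LYP-D3(BJ)/def2-SVP to B3LYP-D3(BJ)/def2-TZVP the reaction energy of the methoxycarbonyloxy member shifts by +9.7 kcal/mol, the one of the cyclopropyl member by +9.3 kcal/mol; that takes the difference from +1.8 kcal/mol to +1.4 kcal/mol: a change of 0.4 kcal/mol.

In this class, where 249 pairs of 147 reactions are counted, one reaction energy shifts by 8.6 kcal/mol and a pair's difference by 0.4 kcal/mol (median sizes); in eight pairs out of ten the difference changes by 1.0 kcal/mol at most; 101 pairs can be ranked at B3LYP-D3(BJ)/def2-SVP, and at B3LYP-D3(BJ)/def2-TZVP the ranking is unchanged in 60, reversed in none and lost, as too close, in 41; this pair was itself counted for the class.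

If a pair is a new one of this class, take the difference as it stands at B3LYP-D3(BJ)/def2-SVP and use that value at B3LYP-D3(BJ)/def2-TZVP: eight pairs out of ten stay within 1.0 kcal/mol; of the 101 ranked pairs the ranking survives in 60; single reaction energies are shifted at least twice as much, 8.6 kcal/mol against 0.4 kcal/mol in the median; the accuracy of either level is not what these counts test.

The rule, applied to this pair, misses by 0.4 kcal/mol, within the 1.0 kcal/mol allowed; at B3LYP-D3(BJ)/def2-SVP as at B3LYP-D3(BJ)/def2-TZVP, the lower reaction energy belongs to the methoxycarbonyloxy member.

How often such an estimate holds was counted on some computed cases of the class; for further cases it may hold less often.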